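What happens, and how large is the barrier, when the substrate meets the bromoethane in `[C@@H]12C[N:8](C[C@@H]1NC(=O)c1cnn3ccccc31)CC2.C[CH2:9][Br:3]>>C[CH2:9][N@+:8]12CC[C@H](C1)[C@@H](NC(=O)c1cnn3ccccc13)C2.[Br-:3]`?

Let us begin with the drawing. N8 is a ring nitrogen that carries three methylene carbons and no hydrogen. One of those methylene carbons is joined to the ring carbon bearing the amide nitrogen. The carbonyl carbon of that amide is bonded to a fused pair of rings that holds two further nitrogens. On the other partner, C9 is a methylene carbon carrying a methyl group, two hydrogens and Br3. In the product, N8 carries four carbons and a formal positive charge, and bromide carries a negative charge.

As drawn, the step is a halide displacement at carbon by a tertiary amine.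

N8-C9 forms and C9-Br3 breaks. Several questions are open now. How long are these two bonds at the saddle point? What angle do N8, C9 and Br3 make there? How far has each bond changed, and which partner gives up charge?

Two reference lengths help: the calculation gives C9-Br3 of length 1.96 Å at the reactant end and N8-C9 measuring 1.49 Å at the path's end. Then the saddle point shows N8-C9 of length 1.98 Å and C9-Br3 at 2.50 Å in the transition structure, with an angle N8-C9-Br3 of 162° in the transition structure.

A word on terms: Wiberg bond orders and charges were taken from GFN2-xTB. The transition state has N8-C9 with a bond order of 0.34 at the transition state and C9-Br3 with a bond order of 0.55.

And the charge? The substrate has given up charge at the transition state, and the bromoethane has taken up charge at the saddle point.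

Now for the height of the climb.

The neural network potential OrbMol v2 supplied the energies and structures.

Energies are gas-phase electronic energy, measured from the complex of the two partners, unless noted.

For this step the computation returns a 27.1 kcal/mol barrier. The barrier comes from a single initial conformer. The potential aims to copy ωB97M-V with def2-TZVPD.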